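The bonds at stake in `C[O-:6].C[C@@H]1[CH2:4][O:3]1>>C[C@H]([CH2:4][O:6]C)[O-:3]` are O6-C4, which forms, and C4-O3, which breaks. The step drawn here, read from left to right, is a ring opening of an epoxide by an anionic nucleophile. The epoxide is a three-membered ring with a methyl group on one of its carbons. C4 is the methylene end of that ring, and O6, the oxygen of the anion, bears the formal negative charge. The carbon with the methyl group keeps its bond to O3, so O3 stays attached there and carries the negative charge in the product. The drawing leaves three matters open. How high does the saddle point between the two ends lie? From which starting point is that height counted? And how far does the figure move from one level of theory to another?

A convention comes first: the level is ωB97M-V/def2-TZVP//B3LYP-D3(BJ)/ma-def2-SVP (with p functions on hydrogen) in a conductor-like polarizable continuum model of methanol and the energies are given in electronic energy, unless something else is named; a barrier is counted from the separated molecules; the geometries were optimised in that medium too. On that count, the calculation finds a 10.4 kcal/mol barrier in electronic energy above the separated molecules at ωB97M-V/def2-TZVP//B3LYP-D3(BJ)/ma-def2-SVP (with p functions on hydrogen) in a conductor-like polarizable continuum model of methanol. The separated molecules are one possible zero. The two partners also form a complex at the reactant end of the path, and that minimum is a starting point of its own. Measured from it, the same saddle point has a 13.1 kcal/mol barrier in electronic energy above the complex of the two partners at ωB97M-V/def2-TZVP//B3LYP-D3(BJ)/ma-def2-SVP (with p functions on hydrogen) in a conductor-like polarizable continuum model of methanol. How far apart do the two zeros lie at the level of the geometries? Counted from the complex of the two partners the barrier in electronic energy at B3LYP-D3(BJ)/ma-def2-SVP (with p functions on hydrogen) in a conductor-like polarizable continuum model of methanol is 1.7 kcal/mol higher than counted from the separated molecules. Keep basis-set superposition in mind: with a double-zeta basis, partners that sit close use each other's basis functions, so the complex and the saddle point both come out a few kcal/mol too low relative to the separated molecules.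

The choice of zero is one question; the choice of method is another. What do other levels of theory make of the same structures? With the saddle point and the minima on both sides kept as optimised at B3LYP-D3(BJ)/ma-def2-SVP (with p functions on hydrogen), the barrier in electronic energy above the separated molecules in a conductor-like polarizable continuum model of methanol comes to 10.4 kcal/mol at B3LYP-D3(BJ)/ma-def2-SVP (with p functions on hydrogen), 13.2 kcal/mol at M06-2X/def2-TZVP, 11.9 kcal/mol at ωB97X-D/def2-TZVP and 10.4 kcal/mol at ωB97M-V/def2-TZVP.

Past the saddle point, the ring is open and the new ether link at C4 is in place. The step ends with a -25.4 kcal/mol reaction energy in electronic energy between the minima at the two ends of the path at ωB97M-V/def2-TZVP//B3LYP-D3(BJ)/ma-def2-SVP (with p functions on hydrogen) in a conductor-like polarizable continuum model of methanol. The geometry's own level gives a -26.1 kcal/mol reaction energy in electronic energy between the minima at the two ends of the path at B3LYP-D3(BJ)/ma-def2-SVP (with p functions on hydrogen) in a conductor-like polarizable continuum model of methanol.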